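`C[C:3]([C:9](N)=[O:6])=[C:1](O)O`

Two hydroxyl groups sit on C1, and a methyl group sits on C3, the other end of the carbon-carbon double bond. C3 also carries C9, the carbon of a primary amide group: C9 bears an amino group and a double bond to O6. The step as drawn is `C[C:3]([C:9](N)=[O:6])=[C:1](O)O>>C[C:3]1=[C:9](N)[O:6][C:1]1(O)O`.

The steps classed with this one are steps that start from one molecule, taken from a public data set and computed anew; they share one pattern of bonds with it: a carbon-oxygen bond forms, a carbon-carbon single bond becomes a double bond, a carbon-carbon double bond becomes a single bond and a carbon-oxygen double bond becomes a single bond. The class takes in which changing bonds share an atom and leaves out all else in a structure; in size the members go up to 9 non-hydrogen atoms.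

What is the reactant, and which two atoms become joined? The reactant is a single open-chain molecule with no ring. O6 and C1 stand three bonds apart in it, along the path through C9 and C3, and C1-O6 forms.

Which bonds change their order? C1-C3 drops to a single bond, C9-C3 rises to a double bond, and C9-O6 drops to a single bond. At the saddle point, C1, C3, C9 and O6 form a ring of four atoms.

What is new in the product? The product holds a four-membered ring of three carbons and one oxygen. In it C1 is a saturated carbon with two hydroxyl groups beside the ring oxygen, and the ring double bond carries the methyl group at one end and the amino group at the other.

Barriers from the minimum at the reactant end of the path, in electronic energy, in the gas phase, on geometries optimised at B3LYP-D3(BJ)/def2-SVP. This step's barrier is 56.3 kcal/mol at M06-2X/def2-TZVP and 53.2 kcal/mol at ωB97M-V/def2-TZVP: it moves by -3.1 kcal/mol. That move has a median of -2.5 kcal/mol in its class (123 steps computed alike) and runs from -3.0 kcal/mol to -2.0 kcal/mol in eight of ten: this step lies under the lower end of that span. What to allow for on a next step of this class computed alike: 0.5 kcal/mol around the barrier at M06-2X/def2-TZVP with the class's median added, as in eight of ten or more of these steps. If nothing is added, this step's barrier at M06-2X/def2-TZVP is 3.1 kcal/mol off the one at ωB97M-V/def2-TZVP; once the median is added the distance is 0.6 kcal/mol (the sum: 53.8 kcal/mol): outside the allowance. This step is one of the 123 steps counted.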